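How high is the barrier that holds the saturated ring of this amide in its resting shape? The answer begins with the drawing: `N[CH2:4][C@H:8]1[CH2:2][CH2:1][C@H:5]([CH2:3]NC(=O)c2csc3nc[nH]c(=O)c23)[CH2:7][CH2:6]1`. OrbMol v2 (a neural network potential) gave both energies and geometries. The saturated carbon ring runs C8-C6-C7-C5-C1-C2, and C8 and C5 stand at opposite corners of it. C1, C2, C6 and C7 are plain methylene carbons, and each of the corners C8 and C5 carries one hydrogen and one side chain. On C8 sits C4, a methylene bearing a free amino group. On C5 sits C3, a methylene joined through an amide nitrogen to a carbonyl group, and that carbonyl is attached to a thiophene fused to a pyrimidinone. The motion is a cyclohexane ring passing out of its chair. The drawing fixes the configuration at C8 and C5, yet it leaves the shape open. Where do C4 and C3 stand in the chair, what form does the ring reach, and how far does its pucker travel on the way? In the chair, C4 on C8 is equatorial and C3 on C5 is equatorial. The two minima are a chair and a boat-like form. The total pucker of the ring reads 0.59 Å at the transition state, against 0.57 Å in the chair and 0.71 Å in the boat-like form. The potential aims to copy ωB97M-V with def2-TZVPD. All of the motion belongs to the ring atoms, and the side chains simply ride along on C8 and C5. Barriers count from the first minimum, in gas-phase electronic energy, if nothing else is said. The step demands a barrier of 10.8 kcal/mol in electronic energy, or a free energy barrier of 11.3 kcal/mol at 298 K (low modes after Grimme). The path was traced from a single starting conformer. The end lies 8.4 kcal/mol above the start in electronic energy. In free energy at 298 K, end minus start is 8.7 kcal/mol. That leaves 2.4 kcal/mol in electronic energy for the reverse step. The step stops before the other chair, which was left out.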